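Student: If I quote a barrier for this epoxidation, how much does the number depend on the level at which it is evaluated?

Tutor: Begin with the bonds. In `FC(F)(F)C(F)(F)[CH:5]=[CH2:8].C[C:3](=[O:6])[O:1][OH:10]>>FC(F)(F)C(F)(F)[C@@H:5]1[CH2:8][O:10]1.C[C:3]([OH:6])=[O:1]` the oxygen O10 of the peracid `C[C:3](=[O:6])[O:1][OH:10]` has to be handed to the two alkene carbons of `[CH2:8]=[CH:5]C(F)(F)C(F)(F)F`. C8-O10 forms and C5-O10 forms, which closes the three-membered ring drawn in `FC(F)(F)C(F)(F)[C@@H:5]1[CH2:8][O:10]1`. On the peracid side, O10-O1 breaks and O10-H10 breaks, while H10-O6 forms, so the hydrogen ends on what was the carbonyl oxygen. C8-C5 drops to a single bond. Within the carboxyl group the roles of the two oxygens are exchanged: O1-C3 rises to a double bond and C3-O6 drops to a single bond, and what leaves is `CC(=O)O`.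

All of this is written as one step with one saddle point. That saddle point and the minima on both sides were optimised once, at B3LYP-D3(BJ)/def2-SVP; the other levels are single points on those geometries. Before any energy, the convention: the level is B3LYP-D3(BJ)/def2-SVP in the gas phase and the energies are given in electronic energy, unless something else is named; a barrier is counted from the separated molecules.

Two questions are open. What does changing the level do to the barrier while the basis set stays that of the geometries? And what does it do when the basis set is changed as well?

Now the shifts. With the basis set kept, going from B3LYP-D3(BJ)/def2-SVP to ωB97X-D/def2-SVP//B3LYP-D3(BJ)/def2-SVP, in electronic energy in the gas phase, raises the barrier, counted from the separated molecules, by 10.0 kcal/mol. With the other basis set, going from B3LYP-D3(BJ)/def2-SVP to ωB97X-D/6-311+G(d,p)//B3LYP-D3(BJ)/def2-SVP, in electronic energy in the gas phase, raises the barrier, counted from the separated molecules, by 9.6 kcal/mol.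

Now the barriers themselves, in the same order of levels. The level of the geometries yields a 17.9 kcal/mol barrier in electronic energy above the separated molecules at B3LYP-D3(BJ)/def2-SVP in the gas phase. The single points on the same structures then give a 27.9 kcal/mol barrier in electronic energy above the separated molecules at ωB97X-D/def2-SVP//B3LYP-D3(BJ)/def2-SVP in the gas phase. For the remaining level the calculation finds a 27.6 kcal/mol barrier in electronic energy above the separated molecules at ωB97X-D/6-311+G(d,p)//B3LYP-D3(BJ)/def2-SVP in the gas phase.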